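Notes to self on the loss of dihydrogen from `[CH3:9][NH:1][CH2:8]N`. The bonds that change as drawn: C8-H8 breaks, C9-H9 breaks, and H8-H9 forms. With labels the whole thing is `N[CH2:8][NH:1][CH3:9]>>N[CH-:8][NH+:1]=[CH2:9].[H][H]`.

Reading the drawn structures. N1 sits between the two carbons C8 and C9. C8 carries H8 and also the free amino group; C9 is the methyl carbon and gives up H9. The two hydrogens leave as `[H][H]`, and what stays is `[CH2:9]=[NH+:1][CH-:8]N`, drawn with a negative formal charge on C8, a positive one on N1, and a double bond between N1 and C9. So C9-N1 rises to a double bond in the drawing. The reacting atoms C8, H8, H9, C9 and N1 close a ring of five atoms at the transition state.

Questions I want answered as I walk the path. Where do the three bonds stand near the start of the stretch in which they change, and what is the energy there? Where on that stretch does the transition state lie? At the transition state, how do the two carbon-hydrogen bonds compare, and how does the new hydrogen-hydrogen bond compare with them? Is there one stage or are there several? How high is the barrier, and what does a second level make of it? What is left of the old bonds at the product end?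

Conventions, so I do not have to look them up again: bond orders are Wiberg bond orders in the IAO basis, and what follows is electronic energy at B3LYP-D3(BJ)/def2-SVP in the gas phase wherever nothing else is named, with each barrier counted from the minimum at the reactant end of the path.

Start at the reactant end. The things to look at are the gap between H8 and H9 and the two bonds that hold these hydrogens to their carbons. In the calculation, 8% into the stretch of the path in which the bonds change, the electronic energy at B3LYP-D3(BJ)/def2-SVP in the gas phase stands at 30.7 kcal/mol above the minimum at the reactant end of the path; H8-H9 is 1.51 Å long (bond order 0.07), C8-H8 is 1.35 Å long (0.81), C9-H9 is 1.22 Å long (0.87).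

Next thing to look at is the crossing point of each bond. C8-H8 is half changed at 33% of the stretch of the path in which the bonds change. C9-H9 is half changed at 37% of that stretch, and H8-H9 is half changed at 39% of that stretch.

Now the top. On location, the transition state lies at 54% of that stretch. Computed at that point of the path, 54% into the stretch of the path in which the bonds change, the electronic energy at B3LYP-D3(BJ)/def2-SVP in the gas phase stands at 66.9 kcal/mol above the minimum at the reactant end of the path; H8-H9 is 0.89 Å long (bond order 0.67), C8-H8 is 1.87 Å long (0.24), C9-H9 is 1.72 Å long (0.29). For the two bonds to hydrogen that are given up, at the transition state, C8-H8 and C9-H9 are about equally far along. For the methyl side against the new bond, at the transition state, C9-H9 and H8-H9 are about equally far along. As a verdict on position, judged by how far the bond changes have come, the transition state is late. On the shape of the whole profile, the path runs in one stage.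

The height, then. The path's own level yields a 66.9 kcal/mol barrier in electronic energy above the minimum at the reactant end of the path at B3LYP-D3(BJ)/def2-SVP in the gas phase. A single point on the same geometry yields a 75.4 kcal/mol barrier in electronic energy above the minimum at the reactant end of the path at ωB97M-V/def2-TZVP//B3LYP-D3(BJ)/def2-SVP in the gas phase.

Last stop is the product end. Look at how long the H8-H9 contact is by then, what bond order remains between each carbon and its former hydrogen, and where the energy stands. The optimised path has this: 99% into the stretch of the path in which the bonds change, the electronic energy at B3LYP-D3(BJ)/def2-SVP in the gas phase stands at 62.6 kcal/mol above the minimum at the reactant end of the path; H8-H9 is 0.78 Å long (bond order 0.91), C8-H8 is 2.36 Å long (0.05), C9-H9 is 2.18 Å long (0.08).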